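Bonds to make and break, by atom label, in `CC(C)(C)[C:3](C(=[OH+])/[CH:4]=[CH:5]/Cl)=[CH2:7]>>CC(C)(C)[C+:3]1C(O)=[CH:4][C@@H:5](Cl)[CH2:7]1`. The step drawn here, read from left to right, is a Nazarov cyclisation.

C7-C5 is the one bond to make. Nothing in the drawing breaks outright: C7-C3 and C4-C5 are both double bonds in the reactant, and each drops to a single bond.

The reactant is an open-chain cation, a protonated ketone with the positive charge drawn on oxygen. That oxygen carries one hydrogen and is double-bonded to a central carbon that has no label. This central carbon has two carbon neighbours, C3 and C4. C3 bears a tert-butyl group and is double-bonded to the methylene end, C7. C4 carries one hydrogen and is double-bonded to C5, and C5 carries one hydrogen and a chlorine atom. The chlorine and the central carbon are drawn trans across C4-C5. Reading along the backbone gives C7, C3, the central carbon, C4, C5: five carbons in an unbranched row, with a double bond at each end and the oxygen-bearing carbon in the middle. C7 and C5 are the two termini of that row, so the new bond joins end to end.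

The product holds a five-membered carbocycle. Its new bond is C7-C5, and C5, with its hydrogen and chlorine, is now a stereocentre of defined configuration in the drawing. The positive charge is drawn on C3, which keeps the tert-butyl group. The oxygen is a neutral hydroxyl group, and its carbon is double-bonded to C4.

In this class one molecule passes through the saddle point; level, geometries and harmonic frequencies: B3LYP-D3(BJ)/def2-SVP, gas phase; both barriers count from the reactant at its lowest located minimum. Added here is the change in zero-point energy, the energy that a molecule's vibrations keep even at absolute zero. This reaction's barrier: 17.1 kcal/mol in electronic energy, 16.3 kcal/mol with zero-point energy; the correction is -0.8 kcal/mol. Over 133 counted reactions of the class: a median of -0.8 kcal/mol, -1.0 kcal/mol to -0.5 kcal/mol for four in five. For a further reaction of the class: its electronic barrier less 0.8 kcal/mol, margin 0.3 kcal/mol: enough in at least four of five counted reactions. Here: 16.3 kcal/mol with the median correction, 16.3 kcal/mol by the calculation: 0.0 kcal/mol apart, inside the margin.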